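Reading the groups off the drawing: in `COC(=O)C[NH2+:6][BH3-:7].C/[CH:1]=[N:5]/C>>COC(=O)C[NH:6][BH2:7].C[CH2:1][NH:5]C`, a methyl ester arm sits through its methylene on the positively charged nitrogen N6 of the left molecule, and a methyl group sits on each end of the carbon-nitrogen double bond C1-N5 of the other.

As drawn, from left to right, this step is a transfer of two hydrogens from an amine borane to an imine.

The amine borane `[BH3-:7][NH2+:6]CC(=O)OC` is the methyl ester of glycine with its nitrogen bound to boron: N6 has a formal positive charge and two hydrogens, H6 being one of them, while B7 has a formal negative charge and three hydrogens, H7 being one of them. Its partner `C/[CH:1]=[N:5]/C` is an imine with one hydrogen on C1 and none on N5. On the product side, `[BH2:7][NH:6]CC(=O)OC` has the ester arm on N6, which now holds one hydrogen, and B7 holds two; neither atom carries a formal charge. The other product, `C[CH2:1][NH:5]C`, is ethylmethylamine, with C1 as the methylene carbon of its ethyl group and N5 as its nitrogen. Two bonds are new on the product side: H6-N5 at the imine nitrogen and H7-C1 at the imine carbon. Two are gone: H6-N6 and B7-H7. C1-N5 drops to a single bond.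

The class is one in which two molecules become two others; the geometries, the harmonic frequencies and the energies all come from one level, B3LYP-D3(BJ)/def2-SVP in the gas phase; a reaction energy here is the product side's energy less the reactant side's, taken between the separate, relaxed molecules of the two sides. This step has an electronic reaction energy of -24.7 kcal/mol; with zero-point energy it stands at -22.8 kcal/mol: a correction of +1.9 kcal/mol. Zero-point energy is what vibrations hold even at absolute zero: the correction is the product side's zero-point energy less the reactant side's. Across all classes, over 2,071 computed steps in which two molecules become two others (none larger than 23 non-hydrogen atoms), the median correction is +1.2 kcal/mol, four in five from -0.2 kcal/mol to +1.8 kcal/mol; a step of an unknown class can go by this: add 1.2 kcal/mol to its electronic reaction energy, give or take 1.4 kcal/mol. A step run backwards has the opposite correction, though, so that estimate holds only for steps like those counted. Within the class, over 127 counted steps, the correction has its median at +1.7 kcal/mol; +1.3 kcal/mol to +2.1 kcal/mol holds four of five; this step's own correction lies inside that range. To estimate the reaction energy with zero-point energy of a further step of this class, add 1.7 kcal/mol to its electronic reaction energy and allow 0.4 kcal/mol, as far as that range reaches from the median; both margins are on the correction between the two kinds of energy, neither on the level's own error. This step by the coarser rule: -23.5 kcal/mol, against -22.8 kcal/mol from the calculation, a gap of 0.7 kcal/mol, inside that rule's margin of 1.4 kcal/mol. The class's rule on this step: -24.7 kcal/mol plus 1.7 kcal/mol gives -23.0 kcal/mol, 0.2 kcal/mol from the computed -22.8 kcal/mol, inside the class's margin of 0.4 kcal/mol; here the class's rule comes nearer.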